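A: Read the groups off the drawing first: `COc1ccc([C:9](=[CH2:4])[CH2:6][O:7][C:8](SC)=[S:1])cc1>>COc1ccc([C:9]([CH2:4][S:1][C:8](SC)=[O:7])=[CH2:6])cc1`. A para-methoxyphenyl group sits on C9, and C9 stands between the two methylene carbons C4 and C6. C6 carries O7, and O7 leads to C8. C8 also bears a methylthio group and the doubly bonded sulfur S1.

B: Which bonds have to change?

A: S1-C4 forms and O7-C6 breaks. C8-O7 rises to a double bond and S1-C8 drops to a single bond. C6-C9 rises to a double bond and C9-C4 drops to a single bond. The step drawn here, read from left to right, is a concerted [3,3] rearrangement of an O-allylic thiono compound to the S-allylic thiolo compound.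

B: And the shape at the transition state?

A: The reacting atoms form a ring of six atoms, in a chair.

B: What would one expect from the structures alone?

A: The forecaster reasoned that a carbon-oxygen double bond should be much stronger than a carbon-sulfur double bond. The forecaster concluded that the reaction should run clearly downhill.

B: And the climb?

A: The forecaster expected the soft sulfur S1 to bond readily to C4. It reasoned that the aryl group on C9 should stabilise any slight positive character in the allylic fragment, which is probably mistaken, as such charge sits mainly on the end carbons C4 and C6, not on the middle carbon C9. The barrier was thought to be lowered somewhat by these effects.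

B: How high is it in the calculation?

A: Energies are given in electronic energy at ωB97M-V/def2-TZVP//B3LYP-D3(BJ)/def2-SVP in the gas phase, unless something else is named, and a barrier is counted from the reactant at its lowest located minimum. On that footing the step has a 30.5 kcal/mol barrier in electronic energy above the reactant at its lowest located minimum at ωB97M-V/def2-TZVP//B3LYP-D3(BJ)/def2-SVP in the gas phase. The blind forecast of 24.0 kcal/mol for the barrier in electronic energy above the reactant at its lowest located minimum at ωB97M-V/def2-TZVP//B3LYP-D3(BJ)/def2-SVP in the gas phase was 6.5 kcal/mol too low.

B: Now the other kinds of energy.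

A: Zero-point energy brings a 28.8 kcal/mol barrier in electronic energy with zero-point energy above the reactant at its lowest located minimum at ωB97M-V/def2-TZVP//B3LYP-D3(BJ)/def2-SVP in the gas phase. Enthalpy brings a 28.6 kcal/mol barrier in enthalpy above the reactant at its lowest located minimum at ωB97M-V/def2-TZVP//B3LYP-D3(BJ)/def2-SVP in the gas phase. The treatment of the low modes gives a 29.1 kcal/mol barrier in free energy (low modes after Grimme, 1 atm) above the reactant at its lowest located minimum at ωB97M-V/def2-TZVP//B3LYP-D3(BJ)/def2-SVP in the gas phase.

B: And the standard state?

A: For a free energy, the standard state names the concentration or pressure to which each dissolved species is referred. With the low modes treated as before, the step has a 29.1 kcal/mol barrier in free energy (low modes after Grimme, 1 M) above the reactant at its lowest located minimum at ωB97M-V/def2-TZVP//B3LYP-D3(BJ)/def2-SVP in the gas phase.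

B: Same geometries, other levels?

A: On the geometries optimised at B3LYP-D3(BJ)/def2-SVP, the saddle point's and those of the minima on both sides, the barrier in electronic energy above the reactant at its lowest located minimum in the gas phase comes to 26.1 kcal/mol at B3LYP-D3(BJ)/def2-SVP, 25.8 kcal/mol at B3LYP/6-31G(d), 31.7 kcal/mol at M06-2X/6-31G(d), 29.1 kcal/mol at PBE0-D3(BJ)/def2-SVP and 30.5 kcal/mol at ωB97M-V/def2-TZVP.

B: And with a continuum around the molecule?

A: Going from the gas phase to a conductor-like polarizable continuum model of acetonitrile at B3LYP-D3(BJ)/def2-SVP, in electronic energy, lowers the barrier, counted from the reactant at its lowest located minimum, by 2.0 kcal/mol.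

B: Where does the step lead?

A: The path ends with a -7.6 kcal/mol reaction energy in electronic energy between the minima at the two ends of the path at ωB97M-V/def2-TZVP//B3LYP-D3(BJ)/def2-SVP in the gas phase. The step carries a -14.5 kcal/mol reaction energy in electronic energy between the separate, relaxed molecules of the two sides at ωB97M-V/def2-TZVP//B3LYP-D3(BJ)/def2-SVP in the gas phase. The blind forecast of -12.0 kcal/mol for the reaction energy in electronic energy between the separate, relaxed molecules of the two sides at ωB97M-V/def2-TZVP//B3LYP-D3(BJ)/def2-SVP in the gas phase was 2.5 kcal/mol too high.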